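`C[c:5]1[n:2][n:1][n:8](-c2cccc(-c3ccc(Br)cc3)c2)[n:9]1`

Two bonds have to break in this step, C5-N2 and N8-N1, and you can read both off the reaction as drawn: `C[c:5]1[n:2][n:1][n:8](-c2cccc(-c3ccc(Br)cc3)c2)[n:9]1>>C[C:5]#[N+:9][N-:8]c1cccc(-c2ccc(Br)cc2)c1.[N:2]#[N:1]`. As drawn, from left to right, this step is a loss of dinitrogen from a 2,5-disubstituted tetrazole to a nitrile imine.

What do you have on the left? One molecule, with a five-membered ring of four nitrogens and one carbon. Go round it with me: C5, N2, N1, N8, N9 and back to C5. Which of these atoms carry anything beyond the ring? C5 bears a methyl group. N8 bears an aryl group: a phenyl ring with a second phenyl ring at its meta position, and that second ring has a bromine para to the link between the two. N1, N2 and N9 carry no substituent. Now look at the neighbours. C5, with its methyl group, sits between N2 and N9, and N8, with its aryl group, sits between N1 and N9.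

What has to be made? No bond joins two atoms that are apart on the left. Cut C5-N2 and N8-N1, and N1 and N2 leave the ring as a pair, still joined to each other. On the right that pair stands alone as dinitrogen, with N1-N2 drawn as a triple bond.

And what stays behind? An open chain: the methyl group on C5, then N9, then N8 with its aryl group. C5-N9 is drawn as a triple bond in this product. The drawing also puts a formal plus charge on N9 and a formal minus charge on N8, while the reactant is drawn with no formal charges. So one molecule gives two. The methyl group stays on C5, the aryl group stays on N8, and the bromine and both phenyl rings stand outside the list of bonds that change.

How far have C5-N2 and N8-N1 come at the saddle point, and where does this step stand among its like?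

At B3LYP-D3(BJ)/def2-SVP in the gas phase: electronic energies, counted from the minimum at the reactant end of the path; a bond's progress is the share made of its change in Wiberg bond order between the path's two ends. The barrier comes to 39.0 kcal/mol, the reaction energy to +18.2 kcal/mol. The saddle point in numbers: C5-N2 1.78 Å (bond order 0.54) and N8-N1 2.19 Å (bond order 0.31). On the mean the two breaking bonds have come 68% of their way at the saddle point; the 74 steps of its class computed alike show a median of 68%, eight of ten between 67% and 71%: this step lies at that median. Of these steps the half with a reaction energy of +20.4 kcal/mol or under has its saddle points at a median of 68%, the other half at 69%: within a point of each other: in this class the two halves do not part; this step is of the less uphill half. Its class beside two others computed alike, in the order of their median reaction energies; each gives that median and the median of how far the bonds have come at the saddle points: 274 steps of the kind a retro-Diels-Alder loss of dinitrogen from a 3,6-dihydropyridazine to a diene: -31.5 kcal/mol, 38%; 209 steps of the kind a four-electron ring opening of a 2H-oxete: -27.6 kcal/mol, 48%; this step's own class, 74 steps: +20.4 kcal/mol, 68%. Eight of ten or more of the steps of this step's class keep within 3 points of its median; allow for as much on a next step of the class.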